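`CC(C)(C)[N+:6](=[CH2:9])[O-:4].O=C[CH:8]=[CH2:2]`

Note to self, for when I come back to this one. N6 carries a tert-butyl group and C8 carries a formyl group, while C9 and C2 are plain methylene ends: that is the step as drawn, `CC(C)(C)[N+:6](=[CH2:9])[O-:4].O=C[CH:8]=[CH2:2]>>CC(C)(C)[N:6]1[CH2:9][CH2:2][C@@H:8](C=O)[O:4]1`. N6 has the formal plus charge and O4 the formal minus charge. C9-C2 forms and O4-C8 forms, which closes a ring of five atoms in the drawn product: N6, C9, C2, C8 and O4. C9-N6 drops to a single bond, and C2-C8 drops to a single bond.

As drawn, from left to right, this step is a 1,3-dipolar cycloaddition of a nitrone to an alkene.

The saddle point, exo and with the formyl group s-cis to the reacting C2-C8 double bond, and the minima on both sides were optimised at B3LYP-D3(BJ)/def2-SVP. At that saddle point the reacting atoms form a ring of five atoms. Every other level here is a single point on those geometries. Three questions for these notes: how high is the barrier, how much does it depend on the starting point, and how far apart are the numbers from level to level?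

A convention comes first: energies are given in electronic energy at B3LYP-D3(BJ)/def2-SVP in the gas phase and a barrier is counted from the separated molecules, unless something else is named. Starting from the separated partners, the calculation gives a barrier of 1.2 kcal/mol above the separated molecules, in electronic energy at B3LYP-D3(BJ)/def2-SVP in the gas phase. Starting from the complex, the step has a barrier of 9.6 kcal/mol above the complex of the two partners, in electronic energy at B3LYP-D3(BJ)/def2-SVP in the gas phase. Counted from the complex of the two partners the barrier in electronic energy at B3LYP-D3(BJ)/def2-SVP in the gas phase is 8.4 kcal/mol higher than counted from the separated molecules. One caution: in a basis of this size each partner borrows the other's basis functions once the two are close, which lowers the complex and the transition state by a few kcal/mol against the separated molecules (basis-set superposition).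

Now for the single points. The geometries stay put here, and only the energy evaluation changes. The first one yields a barrier of 3.2 kcal/mol above the separated molecules, in electronic energy at ωB97X-D/def2-SVP//B3LYP-D3(BJ)/def2-SVP in the gas phase. The second one yields a barrier of 6.7 kcal/mol above the separated molecules, in electronic energy at ωB97X-D/6-311+G(d,p)//B3LYP-D3(BJ)/def2-SVP in the gas phase.

What about the other end of the path, the drawn product against the two starting molecules? The geometry's own level has a -29.3 kcal/mol reaction energy between the separate, relaxed molecules of the two sides, in electronic energy at B3LYP-D3(BJ)/def2-SVP in the gas phase. The first single point carries a -36.5 kcal/mol reaction energy between the separate, relaxed molecules of the two sides, in electronic energy at ωB97X-D/def2-SVP//B3LYP-D3(BJ)/def2-SVP in the gas phase. The second single point carries a -31.4 kcal/mol reaction energy between the separate, relaxed molecules of the two sides, in electronic energy at ωB97X-D/6-311+G(d,p)//B3LYP-D3(BJ)/def2-SVP in the gas phase.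

Back to the barrier for the last entry in these notes, with the levels in the same order: how many kcal/mol separate each single point from the geometry's own level? With B3LYP-D3(BJ)/def2-SVP as the reference, ωB97X-D/def2-SVP//B3LYP-D3(BJ)/def2-SVP gives a barrier, counted from the separated molecules, that is 2.0 kcal/mol higher, in electronic energy in the gas phase. With B3LYP-D3(BJ)/def2-SVP as the reference, ωB97X-D/6-311+G(d,p)//B3LYP-D3(BJ)/def2-SVP gives a barrier, counted from the separated molecules, that is 5.5 kcal/mol higher, in electronic energy in the gas phase.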